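How far has the chlorine travelled from boron to carbon by the time this step reaches its top? The step as drawn is `FC[C:3]#[CH:2].C[B:9](Cl)[Cl:5]>>C[B:9](Cl)/[CH:2]=[C:3](/CF)[Cl:5]`. As drawn, from left to right, this step is a haloboration of an alkyne, boron and the halogen adding to one side over four centres. Partner A is `[CH:2]#[C:3]CF`, which bears C2 and C3, and partner B is `C[B:9](Cl)[Cl:5]`, which bears Cl5 and B9. C2 is the end carbon of the triple bond and carries a hydrogen, and C3 carries the fluoromethyl group. B9 carries a methyl group and two chlorines, Cl5 among them. Two bonds form, C2-B9 and C3-Cl5, and one breaks, B9-Cl5. C2-C3, a triple bond in partner A, is drawn double in the product.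

That leaves plain questions. How long are the three bonds at the saddle point? Has boron taken hold of C2 while Cl5 still sits on boron? Which partner hands over electrons, and what does each partner pay to get into shape?

The optimised saddle point, with a single imaginary frequency of 297i cm-1, has C2-B9 at 1.72 Å and C3-Cl5 at 2.45 Å and B9-Cl5 at 1.98 Å at the transition state. At the ends of the path stand C2-B9 at 1.55 Å and C3-Cl5 at 1.75 Å at the product end of the path, and B9-Cl5 at 1.77 Å at the reactant end of the path. Progress needs a yardstick: the charges are IAO charges and the bond orders are of Wiberg's kind, in the IAO basis, at B3LYP-D3(BJ)/def2-SVP. Now the three bonds in turn. C2-B9 has made 59% of its change in bond order at the transition state. For the chlorine's arrival at carbon, C3-Cl5 has made 21% of its change in bond order, and for its departure from boron, B9-Cl5 has made 37% of its change in bond order. Seen bond against bond, C2-B9 is further along than C3-Cl5 at the transition state, and at the transition state, B9-Cl5 is less advanced than C2-B9. At the chlorine itself, along the path B9-Cl5 and C3-Cl5 change together. Along the path the bonds change in one stage. Placing the saddle point on the path, on average the three forming and breaking bonds stand at 39% of their change in bond order at the transition state, and this is an early transition state.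

Next, the flow of electrons between the partners. Partner A has given up 0.29 e of charge at the transition state. On the orbital side, the gap from the HOMO of partner A to the LUMO of partner B at B3LYP-D3(BJ)/def2-SVP, 6.7 eV, is smaller than the gap from the HOMO of partner B to the LUMO of partner A at B3LYP-D3(BJ)/def2-SVP, 8.5 eV. The carbon that takes the chlorine carries -0.04 e on C3 at the reactant end of the path and 0.18 e on C3 at the transition state. The chlorine itself carries -0.08 e on Cl5 at the reactant end of the path and -0.21 e on Cl5 at the transition state.

Then the cost. Unless something else is named, an energy here is an electronic energy at ωB97M-V/def2-TZVP on geometries from B3LYP-D3(BJ)/def2-SVP in the gas phase and a barrier is counted from the complex of the two partners. Getting the two partners into the saddle-point shape takes work, and the electronic distortion energy of partner B at B3LYP-D3(BJ)/def2-SVP in the gas phase, 28.0 kcal/mol, is larger than that of partner A, 13.9 kcal/mol. Against that work stands an electronic interaction energy of -27.5 kcal/mol between the two distorted partners at the transition state at B3LYP-D3(BJ)/def2-SVP in the gas phase.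

How high is the climb in the end? The calculation gives a 21.9 kcal/mol barrier at ωB97M-V/def2-TZVP//B3LYP-D3(BJ)/def2-SVP in the gas phase, in electronic energy, above the complex of the two partners. And where does the step finish? It closes with a reaction energy of -15.8 kcal/mol at ωB97M-V/def2-TZVP//B3LYP-D3(BJ)/def2-SVP in the gas phase, in electronic energy, between the minima at the two ends of the path.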